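What sits on the reacting atoms? The reactant `COc1ccc([C:6]2=[CH:7][CH2:5][S:1](=O)(=O)[CH2:3]2)cc1` is a five-membered ring in which S1 carries two oxygen atoms and is bonded to two methylene carbons, C3 and C5. C3 is joined to C6, C5 to C7, and a double bond is drawn between these two. C6 also bears a benzene ring with a methoxy group at its para position; C7 bears only a hydrogen atom.

Which bonds have to change? The products are the open-chain diene `[CH2:5]=[CH:7][C:6](=[CH2:3])c1ccc(OC)cc1` and sulfur dioxide, `O=[S:1]=O`. C5-S1 breaks and C3-S1 breaks. C5-C7 rises to a double bond, C6-C3 rises to a double bond, and C7-C6 drops to a single bond. The aryl group stays on C6 throughout.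

How high should the climb be? The forecaster reasoned that both bonds from sulfur to carbon would have to stretch in one transition state. It thought that the aryl group would be conjugated on both sides of the reaction, and that the remote methoxy group should count for little at sulfur. The forecaster expected the aryl group to ease the climb only slightly against an unsubstituted ring.

What of the energy of reaction? The forecaster reasoned that two sigma bonds to sulfur would be traded for one extra pi bond and a relaxed sulfur dioxide. It expected the electronic energy to go up across the step, with entropy as the driver of the extrusion. Conjugation of the new diene with the aryl ring should, it thought, trim that cost somewhat.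

A convention comes before any energy: unless something else is named, an energy here is an electronic energy at ωB97M-V/def2-TZVP on geometries from B3LYP-D3(BJ)/def2-SVP in the gas phase, and a barrier is counted from the reactant at its lowest located minimum.

How high is the saddle point, then? For this ring opening the calculation finds a barrier of 34.2 kcal/mol in electronic energy above the reactant at its lowest located minimum at ωB97M-V/def2-TZVP//B3LYP-D3(BJ)/def2-SVP in the gas phase. The blind forecast of 35.0 kcal/mol for the barrier in electronic energy above the reactant at its lowest located minimum at ωB97M-V/def2-TZVP//B3LYP-D3(BJ)/def2-SVP in the gas phase came out 0.8 kcal/mol too high, which counts as a hit.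

For the two separated products against the sulfone, the computed value is a 19.2 kcal/mol reaction energy in electronic energy between the separate, relaxed molecules of the two sides at ωB97M-V/def2-TZVP//B3LYP-D3(BJ)/def2-SVP in the gas phase. On that quantity, the blind forecast of 14.0 kcal/mol for the reaction energy in electronic energy between the separate, relaxed molecules of the two sides at ωB97M-V/def2-TZVP//B3LYP-D3(BJ)/def2-SVP in the gas phase came out 5.2 kcal/mol too low.

What do other levels make of the same geometries? Set side by side, the barrier in electronic energy above the reactant at its lowest located minimum in the gas phase, always with the saddle point and the minima on both sides as optimised at B3LYP-D3(BJ)/def2-SVP, comes to 20.1 kcal/mol at B3LYP-D3(BJ)/def2-SVP, 22.6 kcal/mol at B3LYP-D3(BJ)/6-31G(d), 28.3 kcal/mol at M06-2X/6-311+G(d,p), 27.4 kcal/mol at PBE0-D3(BJ)/def2-SVP and 34.2 kcal/mol at ωB97M-V/def2-TZVP.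

Each can be set against the level of the geometry itself. With another basis set, in electronic energy in the gas phase, the change from B3LYP-D3(BJ)/def2-SVP to B3LYP-D3(BJ)/6-31G(d)//B3LYP-D3(BJ)/def2-SVP raises the barrier, counted from the reactant at its lowest located minimum, by 2.6 kcal/mol. Next, in electronic energy in the gas phase, the change from B3LYP-D3(BJ)/def2-SVP to PBE0-D3(BJ)/def2-SVP//B3LYP-D3(BJ)/def2-SVP raises the barrier, counted from the reactant at its lowest located minimum, by 7.3 kcal/mol. Further, in electronic energy in the gas phase, the change from B3LYP-D3(BJ)/def2-SVP to M06-2X/6-311+G(d,p)//B3LYP-D3(BJ)/def2-SVP raises the barrier, counted from the reactant at its lowest located minimum, by 8.2 kcal/mol.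

What does a surrounding medium do to the barrier? For toluene, going from the gas phase to a conductor-like polarizable continuum model of toluene at B3LYP-D3(BJ)/def2-SVP, in electronic energy, moves the barrier, counted from the reactant at its lowest located minimum, by 0.7 kcal/mol, which counts as about the same. In the other model of it, going from the gas phase to the SMD (solvation model based on density) continuum model of toluene at B3LYP-D3(BJ)/def2-SVP, in electronic energy, moves the barrier, counted from the reactant at its lowest located minimum, by 0.9 kcal/mol, which counts as about the same. For acetonitrile, going from the gas phase to a conductor-like polarizable continuum model of acetonitrile at B3LYP-D3(BJ)/def2-SVP, in electronic energy, raises the barrier, counted from the reactant at its lowest located minimum, by 1.2 kcal/mol. Finally, going from the gas phase to the SMD (solvation model based on density) continuum model of acetonitrile at B3LYP-D3(BJ)/def2-SVP, in electronic energy, raises the barrier, counted from the reactant at its lowest located minimum, by 1.5 kcal/mol.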